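Start with the drawn structures and ask what they settle: `n1([C@@H]2C[C@@H]3[C@H](C2)C[C:3](C3)CC(O)=O)cnc2c1nc(nc2O)N.[CH2:4]=[CH:1]C#N>>[C@@:3]1(C[C@H]2[C@@H](C1)C[C@H](n1cnc3c1nc(nc3O)N)C2)(CC(=O)O)[CH2:4][CH:1]C#N`. C3 is a ring carbon of the fused bicyclic skeleton, and it bears the side chain with the acid group. C4 is the methylene end of the alkene, and C1, bonded to C4, carries the cyano group. One bond forms, C3-C4, and C4-C1 becomes a single bond. In kind, the step is an attack of a carbon radical on an alkene that bears an acceptor group.

What can be argued before any calculation? The forecaster reasoned that a strong sigma bond replacing a pi bond, with delocalisation in the product radical, should make the step clearly exothermic. It concluded that the transition state should be early, with a long forming bond. The forecaster thought charge transfer from the tertiary radical into the alkene should help the addition. C3 would have to pyramidalise as it bonds, and that should work against it. It judged that tightening of soft modes and lost contacts between the partners should add to the electronic climb.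

These are arguments, and a sceptic asks for a distance. How long is the forming bond at the transition state? The optimised structure shows C3-C4 at 2.27 Å at the saddle point, against C3-C4 at 1.55 Å at the end of the path. The blind guess of 2.32 Å for C3-C4 at the saddle point turned out 0.05 Å too long. And what of the alkene bond? The computation shows a C4-C1 length of 1.33 Å at the start of the path, C4-C1 at 1.36 Å at the transition state and C4-C1 at 1.49 Å in the path's last minimum.

How high is the barrier, and counted how? The scale is gas-phase free energy (low modes after Grimme, 298 K, 1 atm), from the partners' complex. Both energies and geometries were obtained with OrbMol v2 (a neural network potential). The step comes out with a barrier of 6.9 kcal/mol. The blind forecast of 8.0 kcal/mol for the barrier ended up 1.1 kcal/mol too high. What remains to be asked is the energy of the product side, and the answer is a reaction energy of -18.7 kcal/mol, from the first minimum to the last. One conformer and arrangement of the partners was followed, and a lower one is not ruled out. The potential was trained to match ωB97M-V/def2-TZVPD.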